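Which groups sit on or next to the reacting atoms of `FC=[C:5]=[O:1].CO[CH:3]=[C:6]=O>>CO[C@@H:3]1/[C:5](=C\F)[O:1][C:6]1=O`? In the fluoroketene `FC=[C:5]=[O:1]`, C5 is the central carbon of the ketene, doubly bonded to O1 on one side and to a neighbouring carbon on the other. That neighbour carries a fluorine atom and a hydrogen, so the fluorine stands one atom away from C5. O1 carries nothing else. In the methoxyketene `CO[CH:3]=[C:6]=O`, C3 is the end carbon of the ketene and bears a methoxy group, attached through its oxygen, and a hydrogen. C6 is the central carbon, doubly bonded to C3 and to an oxygen of its own.

As drawn, from left to right, this step is a [2+2] cycloaddition of two ketenes to a 4-alkylidene beta-lactone (the diketene type).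

Which bonds form? Two bonds form, and each joins one ketene to the other. C3-C5 forms between the methoxy-bearing carbon and the central carbon of the fluoroketene. C6-O1 forms between the central carbon of the methoxyketene and the oxygen of the fluoroketene.

What becomes of the double bonds at these atoms? Each ketene gives up one of its two double bonds. C3-C6 drops to a single bond. C5-O1 drops to a single bond. The fluorine-bearing carbon stays doubly bonded to C5, and C6 stays doubly bonded to its own oxygen.

What does the product look like as drawn? The molecule `CO[C@H:3]1[C:6](=O)[O:1]/[C:5]1=C/F` contains one four-membered ring. Going round that ring, one meets C3, C5, O1 and C6, and then C3 again.

What does each ring atom carry? C3 bears the methoxy group and the hydrogen it brought along, and its two ring neighbours are C5 and C6. These four different neighbours make C3 a stereocentre, and the drawing fixes its configuration. C5 carries the fluorine-bearing carbon as a double bond outside the ring. O1 is the ring oxygen, joined to C5 and C6 by single bonds. C6 is the carbonyl carbon of the lactone.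

A bond's progress is the share made of its change in Wiberg bond order from end to end of the path; the energies, electronic, in the gas phase, at B3LYP-D3(BJ)/def2-SVP, count from the complex of the two partners. This step's barrier is 7.3 kcal/mol and its reaction energy -43.8 kcal/mol. At the saddle point C3-C5 measures 2.05 Å (bond order 0.34) and C6-O1 measures 2.40 Å (bond order 0.12).

On the mean the two forming bonds have come 23% of their way at the saddle point; the 251 steps of its class computed alike show a median of 33%, eight of ten between 26% and 44%: this step lies under the lower end of that span. Up to a reaction energy of -30.8 kcal/mol, their median, these steps make up the more downhill half, with saddle points at a median of 28%; the other half at 39%: in this class the bonds have come less far at the saddle points of the more downhill steps; this step is of the more downhill half. The 87 classes computed alike, cut in three by their median reaction energies: in the most downhill third (-107.9 kcal/mol to -31.5 kcal/mol) the classes' saddle points lie at a median of 27%, in the middle third at 39%, in the third at the uphill end (-9.5 kcal/mol to +39.7 kcal/mol) at 51%; this step's class, at -30.8 kcal/mol, is of the middle third; for related steps textbooks know this direction, the more downhill the earlier the saddle point, as the Hammond postulate.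

In 97 of every 100 steps of this step's class the bond that stands in C3-C5's place is further along at the saddle point than the one in C6-O1's, in 0 the other way round; in 3 the two are level or no call can be made; in this step C3-C5 is the further along. Within 11 points of the median of this step's class: there lie eight of ten or more of its steps, and so much a next step of the class has to allow for; less far the more downhill that next step is.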